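Let us start at the board with the step as drawn: `COc1cccc(-[c:6]2[n:4][n:5](C3CC3)[c:2](=O)[o:7]2)c1>>COc1cccc([C:6]#[N+:4][N-:5]C2CC2)c1.O=[C:2]=[O:7]`. The step drawn here, read from left to right, is a loss of carbon dioxide from a 1,3,4-oxadiazol-2(3H)-one to a nitrile imine. The forecaster thought of the five-membered ring splitting into two fragments in a single event. We can read that ring off the drawing. C6, N4, N5, C2 and O7 make up its five atoms. N4 and N5 stand next to each other, C2 sits between N5 and O7, and O7 is joined to C6. C6 carries the aryl ring with its methoxy group, N5 carries the cyclopropyl group, and C2 carries the carbonyl oxygen. Two ring bonds break, C6-O7 and N5-C2. On the right of the arrow C6 and N4 are joined by a triple bond, and C2 and O7 stand in carbon dioxide. One molecule on the left, two on the right.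

The forecaster reasoned that the nitrile imine would be a high-energy dipole. It expected the enthalpy change to be clearly positive. It reasoned that such a product would place the transition state on the late side, with the fragments already well separated. The forecaster judged that the aryl group on C6 would stabilise the dipole modestly. The forecaster thought that the cyclopropyl group on N5 would be a weak donor. Neither group should change the character of the step much. On that reasoning the forecaster guessed one figure for the barrier.

For the two breaking bonds the forecaster reasoned that O7 would be the better leaving atom. Its departure should let C6-N4 tighten toward a triple bond. The forecaster argued that amide-like character would hold N5-C2 back. It expected C6-O7 to be the more stretched of the two at the transition state. The forecaster guessed a length for each.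

We leave the expectations there and go to the calculation. What follows is enthalpy at ωB97M-V/def2-TZVP on geometries from B3LYP-D3(BJ)/def2-SVP in the gas phase, with each barrier counted from the minimum at the reactant end of the path, wherever nothing else is named. How high is the climb from this ring? The calculation gives a 57.7 kcal/mol barrier above the minimum at the reactant end of the path, in enthalpy at ωB97M-V/def2-TZVP//B3LYP-D3(BJ)/def2-SVP in the gas phase. The blind forecast of 40.0 kcal/mol for the barrier in enthalpy above the minimum at the reactant end of the path at ωB97M-V/def2-TZVP//B3LYP-D3(BJ)/def2-SVP in the gas phase lies 17.7 kcal/mol under the calculated value.

What does the saddle point look like? The optimised structure has a single imaginary frequency of 206i cm-1. Of the stretching of the two breaking bonds in the imaginary mode, C6-O7 makes up 76%. We take the breaking bonds one at a time, from the ring onward. The ring has a C6-O7 distance of 1.36 Å at the reactant end of the path. At the transition state we find a C6-O7 distance of 2.48 Å at the transition state. The forecast of 2.00 Å for C6-O7 is 0.48 Å shorter than the calculated value. The other breaking bond starts with an N5-C2 distance of 1.37 Å at the reactant end of the path. The transition state has an N5-C2 distance of 1.66 Å at the transition state. The forecast of 1.75 Å for N5-C2 is 0.09 Å longer than the calculated value and counts as a hit.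

Lengths are one measure, and we want a second. Charges are IAO charges and bond orders are Wiberg bond orders in the IAO basis, at B3LYP-D3(BJ)/def2-SVP. The two breaking bonds show a bond order of 0.11 for C6-O7 at the transition state and a bond order of 0.62 for N5-C2. Elsewhere in the ring we read a bond order of 2.20 for C6-N4, a bond order of 1.57 for C2-O7 and a bond order of 1.26 for N4-N5.

Now the charges, atom by atom, at both points of the path. O7 shows a charge of -0.31 e on O7 at the reactant end of the path and a charge of -0.54 e on O7 at the transition state. C6 shows a charge of 0.30 e on C6 at the reactant end of the path and a charge of 0.23 e on C6 at the transition state. N5 shows a charge of -0.05 e on N5 at the reactant end of the path and a charge of -0.12 e on N5 at the transition state. C2 shows a charge of 0.53 e on C2 at the reactant end of the path and a charge of 0.58 e on C2 at the transition state.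

How far has each breaking bond come? Along the path the bonds change in one stage. C6-O7 stands at 90% of its change in bond order at the transition state, and N5-C2 stands at 46% of its change in bond order. The two breaking bonds have made 68% of their change in bond order on average. That brings us to where the saddle point stands on the path: the blind forecast that the transition state would be late holds: the saddle point is late.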